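Start with what hangs on the atoms that react. In the reaction as drawn, `C/[N:9]=[N+:2](\C)[N-:6]C(=O)C(F)(F)F.C[C:5](C)=[CH2:7]>>C[N:9]1[N:2](C)[N:6](C(=O)C(F)(F)F)[C:5](C)(C)[CH2:7]1`, the chain of three nitrogens carries a methyl group on N9, a methyl group on N2 and a trifluoroacetyl group on N6, and the other molecule carries two methyl groups on C5 and two hydrogens on C7. As drawn, from left to right, this step is a 1,3-dipolar cycloaddition of an azimine to an alkene.

The nitrogen compound is `C/[N:9]=[N+:2](\C)[N-:6]C(=O)C(F)(F)F`. N9 is double-bonded to N2, N2 bears the formal plus charge, and N6 bears the formal minus charge. The carbonyl carbon of the trifluoroacetyl group is bonded directly to N6, and the three fluorines sit on the next carbon along. The alkene is `[CH2:7]=[C:5](C)C`, a plain hydrocarbon with its double bond between C5 and C7. The product is `CN1CC(C)(C)N(C(=O)C(F)(F)F)N1C`, a neutral, saturated five-membered ring of three nitrogens in a row and two carbons, with no formal charge on any atom.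

On the product side, two bonds are new. N9-C7 forms, joining the end nitrogen with the methyl group to the methylene end of the alkene. N6-C5 forms, joining the end nitrogen with the trifluoroacetyl group to the carbon with the two methyl groups. What is gone is the double bond of each partner: N9-N2 drops to a single bond, and C7-C5 drops to a single bond. No atom leaves either molecule, and every atom of both reactants ends up in the one product.

One set of geometries, optimised at B3LYP-D3(BJ)/def2-SVP, serves both levels; each reaction energy is taken between the separate, relaxed molecules of the two sides; the energies are electronic, in the gas phase. At B3LYP-D3(BJ)/def2-SVP this step's reaction energy is -46.5 kcal/mol; at B3LYP-D3(BJ)/def2-TZVP it is -35.0 kcal/mol, a shift of +11.5 kcal/mol. For this class (232 counted steps), the shift has its median at +10.0 kcal/mol; +8.5 kcal/mol to +11.5 kcal/mol holds eight of ten; this step is among those counted and lies at the upper end of that span. For a further step of this class, the reaction energy at B3LYP-D3(BJ)/def2-TZVP is estimated as the one at B3LYP-D3(BJ)/def2-SVP plus 10.0 kcal/mol, give or take 1.5 kcal/mol, that span's farthest reach from its median; that margin is on the change of level alone. This step by the rule: -46.5 kcal/mol plus 10.0 kcal/mol comes to -36.5 kcal/mol; at B3LYP-D3(BJ)/def2-TZVP the calculation gives -35.0 kcal/mol, a gap of 1.5 kcal/mol, inside the margin. This step's reaction energy is better taken from ωB97M-V/def2-TZVP, which on the same geometries gives -47.1 kcal/mol.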